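Notes for later on this step. The forecaster had the structures, the bonds that change, the level, the medium and the question in front of it, and it had no number from the calculation.

The step as drawn: `C(/c1ccc(OC)c[c:7]1[O-:9])=N\NC(=S)N1CCOCC1.[CH2:8]([Br:3])C=C>>C(=C)[CH2:8][O:9][c:7]1cc(ccc1/C=N/NC(=S)N1CCOCC1)OC.[Br-:3]`. In kind, the step is a displacement of halide from an alkyl halide by an aryloxide.

Reading the drawing: O9 carries the negative charge and is bonded to the ring carbon C7. The same ring bears a methoxy group and the side chain with the thiocarbonyl group. C8 is the methylene between the vinyl group and Br3. O9-C8 forms and C8-Br3 breaks, which gives a neutral ether and bromide.

The forecaster pictured O9 attacking C8 from the back side and expelling bromide. It reasoned that the vinyl group should help a little, because its pi system would overlap the partly empty orbital at C8. It judged the nucleophile not especially strong for a bare anion, because the charge would be spread into the ring and on into the hydrazone arm. It concluded that such a delocalised anion should give a barrier above that of a simple alkoxide. It reasoned that ion-dipole attraction would pull the electronic energy of the transition state down to about the level of the separated partners. It assumed that joining two molecules into one would cost free energy at standard pressure, so the barrier from the isolated molecules should come out positive. It expected a clearly exothermic step, since a strong carbon-oxygen bond would form and a well-stabilised bromide would leave. It reasoned from this that C8-Br3 should be stretched at the saddle point, and that O9-C8 should remain long next to its length in the product.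

Now the calculation. On energies, counting starts at the separated molecules, in gas-phase free energy (Grimme's treatment of low modes, at 298 K and 1 atm), except where stated. The neural network potential OrbMol v2 supplied structures and energies.

This step carries a 4.0 kcal/mol reaction energy between the separated, relaxed molecules of both sides. At this level that is uphill in free energy, so by this measure the forecast of a clearly exothermic step did not hold. The step faces a barrier of 18.0 kcal/mol, and the blind forecast of 11.0 kcal/mol for the barrier was 7.0 kcal/mol too low. The path was traced from one starting conformer.

GFN2-xTB yielded the Wiberg bond orders and the charges. The saddle point has O9-C8 with a bond order of 0.30 in the transition structure and C8-Br3 with a bond order of 0.45. The bond from the ring to the oxygen appears there as C7-O9 with a bond order of 1.33. The geometry around C8 includes O9-C8-Br3 at 165° at the transition state.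

Now the two lengths. For the breaking bond, the reactant has a C8-Br3 distance of 1.97 Å at the path's reactant end. At the saddle point the optimised structure has C8-Br3 of length 2.50 Å in the transition state. The forecast of 2.35 Å for C8-Br3 came out 0.15 Å too short. For the forming bond, the product has an O9-C8 length of 1.44 Å at the product end of the path. The transition state has O9-C8 at 2.03 Å in the transition state. The forecast of 2.03 Å for O9-C8 came out right to the printed digit. The potential stands in for ωB97M-V with def2-TZVPD. In a polar solvent, which stabilises the halide ion, such an alkylation as a rule runs downhill; the uphill reaction energy holds for the gas phase.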